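`C/[N:6]=[CH:4]/[C:5](Cl)=[C:8](C)[CH3:1]>>C[NH:6]/[CH:4]=[C:5](/Cl)[C:8](C)=[CH2:1]`

`C/[N:6]=[CH:4]/[C:5](C1CCC1)=[C:8](C)[CH3:1]>>C[NH:6]/[CH:4]=[C:5](/C1CCC1)[C:8](C)=[CH2:1]`

The two reactions drawn here belong to one class: read from left to right, each is a [1,5] sigmatropic shift of hydrogen from a methyl group, cis to the imine carbon and facing the lone pair of nitrogen, to the nitrogen of a 1-azadiene, giving a dienamine.

Common to the chloro member and the cyclobutyl member is a five-atom chain: C1, C8, C5, C4, N6. N6 carries a methyl group and is double-bonded to C4, a carbon with one hydrogen; C4 is joined to C5, and C5 is double-bonded to C8. C8 carries two methyl groups, and one of them, C1, holds H1. In both reactions H1-N6 forms and H1-C1 breaks, in the same step. Along the chain, C1-C8 rises to a double bond, C8-C5 drops to a single bond, C5-C4 rises to a double bond and C4-N6 drops to a single bond. The one group that is changed stands on C5: a chlorine atom in the chloro member, and in the cyclobutyl member a ring of four carbons, bound through one of them. C5 is the middle atom of the chain, two bonds from C1 and two bonds from N6, the atoms that lose and gain H1. Its bond to the group is drawn alike on both sides. Each product has a methylene end at C1 and a methyl group on C8, while N6 holds the former H1 and its methyl group: an open-chain dienamine with the chlorine or the cyclobutyl ring on C5.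

The kind of energy and the level stay the same throughout: electronic energy, at B3LYP-D3(BJ)/def2-SVP; no lower barrier is named where the two lie within 1.0 kcal/mol; both media use one set of geometries, optimised in the gas phase; for either member a barrier is the height above the reactant at its lowest located minimum. The chloro member's barrier stands at 26.2 kcal/mol and the cyclobutyl member's at 23.8 kcal/mol in the gas phase; the cyclobutyl member's is the lower by 2.4 kcal/mol. In a conductor-like polarizable continuum model of toluene the calculation gives 26.1 kcal/mol for the chloro member and 23.9 kcal/mol for the cyclobutyl member; between the two lies a gap of 2.2 kcal/mol, the cyclobutyl member being the lower. Going from the gas phase to the conductor-like model of toluene, the barrier of the chloro member moves by -0.1 kcal/mol, that of the cyclobutyl member by +0.1 kcal/mol; with its sign, as the cyclobutyl member's barrier less the chloro member's, the gap reads -2.4 kcal/mol and then -2.2 kcal/mol: a move of 0.2 kcal/mol. Among 163 counted pairs that 135 reactions of the class form, the sizes of the moves have these medians: 0.2 kcal/mol for a barrier, 0.2 kcal/mol for a gap; for eight of ten gaps the move is 0.6 kcal/mol or less; where the gap is called in the gas phase, in 91 pairs, the order holds in the conductor-like model of toluene in 86, turns in none and is too close to call in 5; the class's count takes in this pair too. As for a further pair of this class, the gap in the conductor-like model of toluene is estimated as the gap in the gas phase, plus or minus 0.6 kcal/mol in eight cases of ten; the barriers themselves move no further in this class: 0.2 kcal/mol in the median against 0.2 kcal/mol; what is counted is what the change of medium does to a pair's gap, not the error of the continuum model. This pair's own move of the gap, 0.2 kcal/mol, lies within the 0.6 kcal/mol that covers eight cases of ten; and the order stands: the lower barrier is the cyclobutyl member's in the gas phase and in the conductor-like model of toluene.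

How often such an estimate holds was counted on some computed cases of the class; for further cases it may hold less often.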